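`FC(F)(F)[C:2]#[N+:7][S-:5].C[C:1](c1c(F)c(F)c(F)c(F)c1F)=[O:4]`

Start with the bonds that have to be made: C2-C1 and S5-O4, two new bonds, in the step `FC(F)(F)[C:2]#[N+:7][S-:5].C[C:1](c1c(F)c(F)c(F)c(F)c1F)=[O:4]>>C[C@:1]1(c2c(F)c(F)c(F)c(F)c2F)[C:2](C(F)(F)F)=[N:7][S:5][O:4]1`. Take the left-hand partner you see there. C2 carries the trifluoromethyl group and is triple-bonded to N7, and N7 in turn holds S5; the drawing puts a positive charge on N7 and a negative charge on S5. Now the right-hand partner. C1 carries a methyl group and a benzene ring with five fluorine atoms, and it is double-bonded to O4. Nothing is broken outright in the drawing. C1-O4 drops to a single bond. C2-N7 is drawn triple on the left and double on the right. Trace the product and you walk round a ring of five atoms: C1, C2, N7, S5, O4. Both formal charges are gone from that drawing, and C1 now holds four different groups.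

As drawn, from left to right, this step is a 1,3-dipolar cycloaddition of a nitrile sulfide to a carbonyl group. This way round is one of two ways in which these two partners could add; calculation alone does not settle which way such partners take in an experiment.

Before you walk the path, fix the conventions: the setting, unless another is named: electronic energy, B3LYP-D3(BJ)/def2-SVP, the gas phase, with a barrier measured from the complex of the two partners. The bond orders are of Wiberg's kind, in the IAO basis.

Now go along the path from the reactant end. The path runs in one stage. Keep your eye on the atoms of C2-C1 and of S5-O4. How far apart are they as the energy nears its top? 50% of the way along the stretch of the path in which the bonds change, the electronic energy at B3LYP-D3(BJ)/def2-SVP in the gas phase lies 18.4 kcal/mol above the complex of the two partners; C2-C1 measures 2.02 Å (bond order 0.41), S5-O4 measures 2.38 Å (0.29).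

Where does the transition state lie? The transition state lies at 51% of the stretch of the path in which the bonds change. And how high is it? The climb comes out as a barrier of 18.6 kcal/mol at B3LYP-D3(BJ)/def2-SVP in the gas phase, in electronic energy, above the complex of the two partners, and beside it stands a barrier of 17.8 kcal/mol at ωB97M-V/def2-TZVP//B3LYP-D3(BJ)/def2-SVP in the gas phase, in electronic energy, above the complex of the two partners. How far have C2-C1 and S5-O4 come there, taken as a pair? At the transition state the two forming bonds stand, on average, at 40% of their change in bond order; under 40% counts as early and over 60% as late, so it is central; the per cent of the stretch measures something else, the place on the way.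

Now cross to the other side of the saddle point and stay with the same atoms, C2, C1, S5 and O4. How close are they now? 97% of the way along the stretch of the path in which the bonds change, the electronic energy at B3LYP-D3(BJ)/def2-SVP in the gas phase lies 3.5 kcal/mol below the complex of the two partners; C2-C1 measures 1.58 Å (bond order 0.91), S5-O4 measures 1.94 Å (0.76). At 97% of that stretch the path is not yet at its end: the energy there lies 9.0 kcal/mol above the minimum at the product end of the path. The step as a whole has a reaction energy of -12.5 kcal/mol at B3LYP-D3(BJ)/def2-SVP in the gas phase, in electronic energy, between the minima at the two ends of the path. With the geometries unchanged, a better level, ωB97M-V/def2-TZVP, gives this step a reaction energy of -28.3 kcal/mol.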